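The drawn structures are `C(CC[OH:8])#Cc1c(-c2cccc(Cl)c2)[nH]nc1C(=O)OCC.c1c(cc[n+:6](c1)[C:7](C)=O)N(C)C.[C:3](C)(=O)[O-:4]>>Clc1cccc(c1)-c1[nH]nc(C(OCC)=O)c1C#CCC[O:8][C:7](C)=O.O=[C:3]([OH:4])C.c1[n:6]ccc(c1)N(C)C`. On the left stand three species. The substrate is a pyrazole ring that carries an ethyl ester, a chlorophenyl group and an alkyne, and the alkyne bears a two-carbon chain with the hydroxyl group O8-H8. The acetyl dimethylaminopyridinium has the acetyl carbon C7 bonded to the ring nitrogen N6, which bears the formal positive charge. The acetate bears its formal negative charge on O4, which is bonded to C3. On the right, O8 is bonded to C7 in the acetylated substrate, the former H8 is bonded to O4 in the neutral acid, and N6 is the neutral ring nitrogen of the aminopyridine. So O8-C7 and H8-O4 form, while C7-N6 and O8-H8 break. The step is an acyl transfer from an acyl pyridinium ion to an alcohol, with a carboxylate taking the proton.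

The forecaster was shown the drawings, the changing bonds, the method and the questions, and no number. The forecaster pictured O8 attacking C7 and O4 taking H8. The forecaster reasoned that acetate would act as a strong base in the gas phase, and that proton transfer to O4 should be advanced as O8 bonds to C7. The forecaster expected H8 to lie near the middle between O8 and O4. The O8-H8 bond should be stretched accordingly at the saddle point. The forecaster judged the pyridinium an excellent leaving group. The forecaster expected the C7-N6 bond to lengthen clearly at the transition state, with C7 pyramidalising and N6 beginning to leave. In the gas phase the reactants should form a tight ion pair. The barrier would have to pay for rearranging that stable pair and for losing some electrostatic attraction. It should be helped by the base assistance and by the very electrophilic acyl carbon.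

Numbers mean gas-phase electronic energy, measured from the reactant-side minimum; at the reactant end the molecules form a single complex. The neural network potential OrbMol v2 gave energies and structures. The potential approximates ωB97M-V/def2-TZVPD. A small network trained on like steps at the potential's target DFT level corrected the electronic energies. The balance of the step is an energy of reaction of -16.7 kcal/mol from start to end of the path, with the products still together as one complex. The climb comes out as a 7.7 kcal/mol barrier. The blind guess of 12.5 kcal/mol for the barrier proved 4.8 kcal/mol too high. The barrier counts from a single conformer and arrangement of the partners, and a lower one may exist.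

The geometry comes next, and with it the bonding. GFN2-xTB provided the Wiberg bond orders. The optimised transition state has O8-C7 at 1.97 Å in the transition state, set against O8-C7 measuring 1.36 Å at the end of the path. For the proton acceptor the computation gives an H8-O4 separation of 1.33 Å at the transition state, beside an H8-O4 separation of 0.98 Å at the path's product end. Alongside these lengths stand an O8-C7 bond order of 0.28 in the transition state and an H8-O4 bond order of 0.30. The acetate contributes a C3-O4 bond order of 1.32. The bonds that break carry a C7-N6 bond order of 0.82 and an O8-H8 bond order of 0.53.

Now the leaving nitrogen. The reactant has C7-N6 at 1.48 Å at the reactant end of the path, and the saddle point has C7-N6 measuring 1.53 Å at the saddle. The forecast of 1.80 Å for C7-N6 was 0.27 Å too long.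

The hydroxyl group remains. The computed structures give O8-H8 measuring 1.01 Å at the start of the path and O8-H8 measuring 1.11 Å in the transition state. The guess of 1.25 Å for O8-H8 lay 0.14 Å too long. Zero-point energy is missing from the electronic energies, and a hydrogen moves in this step. The drawing leaves out a hydrogen bond from H8 to a carboxylate oxygen of the acetate (one bond from C3), present at the start. At the end of this path the pyridine has left the carbon; a shallow tetrahedral adduct on the way is not ruled out at the reference level.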